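A forecaster who sees only the drawn structures has the connectivity, the list of bonds that change, and the statement that the path is exo. No energy, no length and no bond order of the calculation is available from that vantage. The reaction is `N#C[C:5]1=[CH:6]C[CH:2]=[CH:1]1.N#C[CH:9]=[CH2:7]>>N#C[C:5]1=[CH:1][C@@H:2]2C[C@H:6]1[CH2:7][C@H:9]2C#N`, and partner A is `N#C[C:5]1=[CH:6]C[CH:2]=[CH:1]1`, which bears C1, C2, C5 and C6, and partner B is `[CH2:7]=[CH:9]C#N`, which bears C7 and C9. Partner A is a five-membered ring with a cyano group on C5 and one methylene carbon between C6 and C2. Partner B has a cyano group on C9 and a methylene end at C7. Two new bonds form, C6-C7 and C2-C9. In the drawn product C6-C5 drops to a single bond, C1-C2 drops to a single bond, C7-C9 drops to a single bond, and C5-C1 rises to a double bond. The reacting atoms form a ring of six atoms at the transition state, and the product is bicyclic.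

On the barrier, the forecaster reasoned that a cyano group on each partner would leave both short of electron density. It reasoned that such a pairing would weaken the frontier-orbital match, so the barrier should lie above that of the unsubstituted ring with the same partner. The exo arrangement was expected to add somewhat to the cost.

On the geometry, the forecaster argued that C9 carries the group able to stabilise charge or radical character, so the bond to C9 should come later and be the longer one at the saddle point. The bond from C6 to the unsubstituted C7 was expected to be the shorter one. The forecaster thought that the cyano group on C5 would temper this difference by drawing density from the C6 end. On the position of the saddle point, the forecaster judged that the forming bonds would still be stretched beyond their product lengths while the carbon framework would already be pyramidalised, so it guessed a central transition state.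

The optimised saddle point has a single imaginary frequency of 467i cm-1. Its geometry shows C6-C7 measuring 2.06 Å at the transition state. For this bond, the forecast of 2.18 Å for C6-C7 was 0.12 Å too long, which counts as a hit. The other contact appears with C2-C9 measuring 2.46 Å, and here the forecast of 2.42 Å for C2-C9 was 0.04 Å too short, which counts as a hit. At the far end of the path stand C6-C7 measuring 1.56 Å at the product end of the path and C2-C9 measuring 1.59 Å.

How far has each bond come at the saddle point? A convention is needed for that question: charges are IAO charges and bond orders are Wiberg bond orders in the IAO basis, at B3LYP-D3(BJ)/def2-SVP. By this count, C6-C7 has made 48% of its change in bond order at the transition state, whereas C2-C9 has made 27% of its change in bond order. Over both bonds, the two forming bonds have made 38% of their change in bond order on average. The blind forecast that the transition state would be central does not hold: the saddle point is early. As for the exchange of charge between the two molecules, partner A has given up 0.10 e of charge at the transition state.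

The energies come next, and their convention is this: barriers are counted from the separated molecules; unless something else is named they are given in electronic energy with zero-point energy, in the gas phase, at ωB97X-D/def2-SVP//B3LYP-D3(BJ)/def2-SVP. A decomposition of the climb is available in the calculation: the 15.7 kcal/mol of electronic energy to distort partner A, the 9.2 kcal/mol of electronic energy to distort partner B and the electronic interaction energy of -16.4 kcal/mol between them add up to the barrier of 8.5 kcal/mol in electronic energy above the separated molecules at B3LYP-D3(BJ)/def2-SVP in the gas phase. The medium was also varied, and going from the gas phase to the SMD (solvation model based on density) continuum model of acetonitrile at B3LYP-D3(BJ)/def2-SVP, in electronic energy, moves the barrier, counted from the separated molecules, by 0.4 kcal/mol, which counts as about the same. The overall change from reactants to product amounts to a reaction energy of -30.0 kcal/mol in electronic energy with zero-point energy between the separate, relaxed molecules of the two sides at ωB97X-D/def2-SVP//B3LYP-D3(BJ)/def2-SVP in the gas phase. Other functionals and basis sets on the same geometry yield, for instance, a barrier of 18.3 kcal/mol in electronic energy with zero-point energy above the separated molecules at B3LYP/6-31G(d)//B3LYP-D3(BJ)/def2-SVP in the gas phase. A second such value is a barrier of 16.0 kcal/mol in electronic energy with zero-point energy above the separated molecules at ωB97X-D/6-311+G(d,p)//B3LYP-D3(BJ)/def2-SVP in the gas phase. The reference treatment arrives at a barrier of 14.6 kcal/mol in electronic energy with zero-point energy above the separated molecules at ωB97X-D/def2-SVP//B3LYP-D3(BJ)/def2-SVP in the gas phase. Against that value, the blind forecast of 19.5 kcal/mol for the barrier in electronic energy with zero-point energy above the separated molecules at ωB97X-D/def2-SVP//B3LYP-D3(BJ)/def2-SVP in the gas phase was 4.9 kcal/mol too high.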